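`FC(F)(F)[n:7]1[n:1][cH:2][n:4][n:9]1>>FC(F)(F)[N-:7][N+:1]#[CH:2].[N:4]#[N:9]`

`COc1ccc(-[n:7]2[n:1][cH:2][n:4][n:9]2)cc1>>COc1ccc([N-:7][N+:1]#[CH:2])cc1.[N:4]#[N:9]`

Each of the two reactions drawn here, read from left to right, is a loss of dinitrogen from a 2-substituted tetrazole to a nitrile imine.

The single change between the two structures is the group on N7: a trifluoromethyl group in the trifluoromethyl member, a 4-methoxyphenyl group in the 4-methoxyphenyl member. Each reactant is a tetrazole, a five-membered ring of four nitrogens and one carbon. Around the ring the atoms run N7, N1, C2, N4, N9 and back to N7, and C2 carries the ring's one hydrogen. In both reactions two ring bonds break, C2-N4 and N7-N9, and no new bond forms between separate atoms. The ring thereby opens into two fragments: N4 and N9 leave as a unit, and N7, N1 and C2 stay joined as a chain. The varied group is attached directly to N7, which is one end of the breaking bond N7-N9, and it stays on that atom in the product. In the 4-methoxyphenyl member the methoxy group stands on the benzene ring, at the position opposite the carbon bonded to N7. One product carries the group on N7, drawn with a negative charge on N7, a positive charge on N1 and a triple bond C2-N1. The other product is dinitrogen, with N9-N4 drawn as a triple bond.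

A barrier means, for both members, the height above the reactant at its lowest located minimum; gaps of 1.0 kcal/mol or less are left uncalled; every barrier below is an electronic energy in the gas phase; the geometries come from B3LYP-D3(BJ)/def2-SVP for both levels.

At B3LYP-D3(BJ)/def2-SVP one finds a barrier of 33.2 kcal/mol for the trifluoromethyl member and of 41.2 kcal/mol for the 4-methoxyphenyl member: the two lie 8.0 kcal/mol apart, and the trifluoromethyl member has the lower barrier.

For the trifluoromethyl member the barrier at B3LYP-D3(BJ)/def2-TZVP is 28.7 kcal/mol, for the 4-methoxyphenyl member it is 37.9 kcal/mol: the two lie 9.2 kcal/mol apart, and the trifluoromethyl member has the lower barrier.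

The trifluoromethyl member's barrier moves by -4.5 kcal/mol from B3LYP-D3(BJ)/def2-SVP to B3LYP-D3(BJ)/def2-TZVP, the 4-methoxyphenyl member's by -3.3 kcal/mol; the gap, the 4-methoxyphenyl member's barrier less the trifluoromethyl member's, goes from +8.0 kcal/mol to +9.2 kcal/mol: a move of 1.2 kcal/mol.

For the 46 pairs counted in this class, which 46 reactions make up, a gap moves by 0.2 kcal/mol in the median where a barrier moves by 3.4 kcal/mol (sizes alone), and by 0.6 kcal/mol or less in eight pairs of ten; 30 of the pairs have a gap that is called at B3LYP-D3(BJ)/def2-SVP: at B3LYP-D3(BJ)/def2-TZVP the order is kept in 26 of these, turned round in none and too close to call in 4; this pair is one of those counted.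

With a further pair of the class in view, the gap at B3LYP-D3(BJ)/def2-SVP carries over to B3LYP-D3(BJ)/def2-TZVP as it is, within 0.6 kcal/mol in eight cases of ten; the barriers themselves move at least twice as far: 3.4 kcal/mol in the median against 0.2 kcal/mol; what is counted is what the change of level does to a pair's gap, not the error of either level.

This pair's gap moves by 1.2 kcal/mol, beyond the allowance of 0.6 kcal/mol; and the order stands: the lower barrier is the trifluoromethyl member's at B3LYP-D3(BJ)/def2-SVP and at B3LYP-D3(BJ)/def2-TZVP.

How often such an estimate holds was counted on some computed cases of the class; for further cases it may hold less often.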